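In `C=[CH:1][N:7](C)O.N[CH:6]=[CH2:4]>>C=[CH:1][C@@H:6](N)[CH2:4][N:7](C)O`, the bonds C1-C6 and N7-C4 have to be made and N7-C1 has to be broken. A class here gathers steps in which the same bonds change; in this step a carbon-carbon bond forms, a carbon-nitrogen bond forms, a carbon-nitrogen bond breaks and a carbon-carbon double bond becomes a single bond; its fellow members are steps that start from two molecules, from a public data set, recomputed here. Membership goes by the changing bonds and by which of them share an atom, not by what else the molecules bear; the largest member has 10 non-hydrogen atoms.

In `C=[CH:1][N:7](C)O`, the nitrogen N7 carries a methyl group, a hydroxyl group and C1. C1 carries one hydrogen and is doubly bonded to a terminal methylene carbon, which has no label. The other reactant, `N[CH:6]=[CH2:4]`, has C6 doubly bonded to C4: C6 carries an amino group and one hydrogen, and C4 is a methylene end. The bond C6-C4 drops to a single bond. At the saddle point the reacting atoms C1, C6, C4 and N7 form a ring of four atoms. The two reactants end as one open-chain molecule, `C=[CH:1][C@@H:6](N)[CH2:4][N:7](C)O`. In it C6 is a stereocentre bearing the amino group, one hydrogen, C1 and C4; C4 is a methylene link between C6 and N7; and C1 bears C6 in the place of N7.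

Gas phase, electronic energies, barriers from the separated molecules; the geometries come from B3LYP-D3(BJ)/def2-SVP. From B3LYP-D3(BJ)/def2-SVP to ωB97M-V/def2-TZVP this step's barrier goes from 60.6 kcal/mol to 64.0 kcal/mol: by +3.4 kcal/mol. Among the 217 steps of its class computed alike the median move is +3.7 kcal/mol; between +2.1 kcal/mol and +5.5 kcal/mol lie eight of ten: this step lies inside that span. For a next step of this class computed alike, add the class's median to its barrier at B3LYP-D3(BJ)/def2-SVP and allow 1.8 kcal/mol either way for the barrier at ωB97M-V/def2-TZVP: of the steps counted, eight of ten or more bear that out. With nothing added this step's barriers at B3LYP-D3(BJ)/def2-SVP and at ωB97M-V/def2-TZVP lie 3.4 kcal/mol apart; once the median is added the distance is 0.3 kcal/mol (the sum: 64.3 kcal/mol): within the allowance. This step is one of the 217 steps counted.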